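`C=[CH:1][CH2:8][CH:2](O)[C:3](N)=O`

Let us put the reactant on the board, `N[C:3](=O)[CH:2](O)C[CH:1]=[CH2:6]`, and read what sits where. C2 is the carbinol carbon: it bears the hydroxyl group and is bonded to C3, the carbon of the primary amide. A methylene group links C2 to C1, the inner carbon of a vinyl group, and C6 is the methylene end of that vinyl group. In the labelling of the other channel that linking methylene carbon is C8, as in `C=[CH:1][CH2:8][CH:2](O)[C:3](N)=O`.

Both channels break C2-C3. In channel 2, written `N[C:3](=O)[CH:2](O)C[CH:1]=[CH2:6]>>N[C:3](=O)[CH2:6][CH:1]1C[CH:2]1O`, the bond C3-C6 forms and the bond C2-C1 closes, which gives a three-membered ring in the product `N[C:3](=O)[CH2:6][CH:1]1C[CH:2]1O`, while C1-C6 drops to a single bond. In channel 1, written `C=[CH:1][CH2:8][CH:2](O)[C:3](N)=O>>O[CH:2]=[CH2:8].C=[CH:1][C:3](N)=O`, the bond C3-C1 forms and C8-C1 breaks, C2-C8 rises to a double bond, and we are left with two molecules, `C=CO` and `C=CC(N)=O`. In each channel the reacting atoms form a ring of four atoms at the transition state.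

What would one say from the structures alone? The forecaster reasoned that channel 1 gives up two single bonds for one new bond and would carry much unmade bonding at its saddle point. It thought the hydroxyl group and the carbonyl group could help a little, but it judged that they would not make up for the double cleavage. For channel 2 the forecaster argued that two bonds made against one given up should keep more bonding intact. It expected the small ring to raise that saddle point somewhat, though by less than the double cleavage would raise the other. The forecaster expected that channel 2 would have the lower barrier.

Before any energy goes on the board, our convention: unless something else is named, an energy here is an electronic energy at B3LYP-D3/TZVP in the gas phase, and a barrier is counted from the reactant as the data set optimised it on its own. The energies are the RGD1 data set's own, at B3LYP-D3/TZVP; the set assigned each saddle point to its reaction with a trained classifier and reports no path followed from any of them at a DFT level; bond orders and charges are ours, at B3LYP-D3(BJ)/def2-SVP on the data set's geometries. On the ranking of the two barriers, the blind forecast that channel 2 would have the lower barrier holds: the barrier in electronic energy at B3LYP-D3/TZVP in the gas phase (above the reactant as the data set optimised it on its own) on channel 1, 99.0 kcal/mol, is higher than that on channel 2, 86.4 kcal/mol. As for the size of the separation: the blind forecast of 8.0 kcal/mol for the gap by which channel 2 would lie below the other, both barriers taken in electronic energy at B3LYP-D3/TZVP in the gas phase (above the reactant as the data set optimised it on its own), came out 4.6 kcal/mol too small.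

Now the geometries, one saddle point at a time, with one more convention: by bond order is meant the Wiberg bond order in the IAO basis, by charge the IAO charge, at B3LYP-D3(BJ)/def2-SVP on the data set's geometries. The optimised saddle point of channel 2 has C2-C1 at 2.03 Å and C3-C6 at 1.62 Å and C2-C3 at 1.89 Å at the transition state of channel 2. Among its two forming bonds, C3-C6 is further along than C2-C1 at the transition state of channel 2, and at the transition state of channel 2, C2-C3 is less advanced than C3-C6. The product side of this channel comes with a reaction energy of 9.1 kcal/mol in electronic energy at B3LYP-D3/TZVP in the gas phase (between the molecules of the two sides, each as the data set optimised it on its own) on channel 2.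

We turn to channel 1, where the calculation finds C3-C1 at 1.62 Å and C2-C3 at 1.67 Å and C8-C1 at 1.99 Å at the transition state of channel 1. Here at the transition state of channel 1, C2-C3 is less advanced than C3-C1, and between the two breaking bonds at the transition state of channel 1, C8-C1 is further along than C2-C3. Its two products give a reaction energy of 23.7 kcal/mol in electronic energy at B3LYP-D3/TZVP in the gas phase (between the molecules of the two sides, each as the data set optimised it on its own) on channel 1. On where the saddle points stand between the two sides, the transition state is central in both channels.

Then the verdict for the board: channel 2 has the lower barrier of the two channels told here. In numbers, the barrier in electronic energy at B3LYP-D3/TZVP in the gas phase (above the reactant as the data set optimised it on its own) of channel 2 lies 12.6 kcal/mol below that of channel 1.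

What sets the two saddle points apart? C1 is a reacting atom in both channels, bonded to a different new partner in each. For that atom the computed charges say that the charge on C1 at the transition state of channel 1, -0.16 e, is more negative than that at the transition state of channel 2, 0.08 e. Does the charge on C1 go along with the barrier here? In this pair the lower barrier in electronic energy at B3LYP-D3/TZVP in the gas phase goes with the more positive charge on C1 at the transition state.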